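`FC(F)[C:5]#[N+:7][S-:4].C[C:9](C)=[CH:8]C=O`

The question is what one exchanged group does to the addition of `FC(F)[C:5]#[N+:7][S-:4]` across a carbon-carbon double bond. The single change sits on C8: the formyl member carries a formyl group there, in `C[C:9](C)=[CH:8]C=O`, and the cyclopropyl member carries a cyclopropyl group, in `C[C:9](C)=[CH:8]C1CC1`. Both members carry two methyl groups on C9 and a difluoromethyl group on C5. C8 is itself a reacting atom, as it gains a bond to S4, and the varied group stands directly on it.

The step for the formyl member is `FC(F)[C:5]#[N+:7][S-:4].C[C:9](C)=[CH:8]C=O>>C[C:9]1(C)[C:5](C(F)F)=[N:7][S:4][C@H:8]1C=O`. C5-C9 and S4-C8 form in the same step, and C9-C8 drops to a single bond. C5-N7 is drawn triple in the reactant and double in the product. Each product is drawn with a five-membered ring.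

Three questions are open. How high is the barrier with each group? What do the two transition states look like side by side? Where does each step end?

For the energies, unless something else is named, an energy here is an electronic energy at ωB97M-V/def2-TZVP on geometries from B3LYP-D3(BJ)/def2-SVP in the gas phase, and a barrier is counted from the separated molecules. In the calculation, from the formyl member to the cyclopropyl member the barrier in electronic energy above the separated molecules at ωB97M-V/def2-TZVP//B3LYP-D3(BJ)/def2-SVP in the gas phase goes up by 1.1 kcal/mol, from 7.7 kcal/mol to 8.8 kcal/mol.

Now the transition states. The varied group stands on C8, and the bond to look at is S4-C8. Then comes C5-C9, at the other end of the double bond. The bond orders are of Wiberg's kind, in the IAO basis, at B3LYP-D3(BJ)/def2-SVP. Along the reaction path, the transition state is early in both members. For S4-C8 and for C5-C9, the two members are about the same in the mean share of their change in bond order that the two forming bonds have made, the share of its change in bond order that C5-C9 has made, the share of its change in bond order that S4-C8 has made and the synchronicity, all at the transition state.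

The step ends in the ring products `CC1(C)C(C(F)F)=NS[C@H]1C=O` and `CC1(C)C(C(F)F)=NS[C@@H]1C1CC1`. Setting the two ends beside each other, the computed result is that the reaction energy in electronic energy between the separate, relaxed molecules of the two sides at ωB97M-V/def2-TZVP//B3LYP-D3(BJ)/def2-SVP in the gas phase for the cyclopropyl member, -60.6 kcal/mol, is lower than that for the formyl member, -56.6 kcal/mol.

The level that supplied the geometries has its own pair of barriers, and there the barrier in electronic energy above the separated molecules at B3LYP-D3(BJ)/def2-SVP in the gas phase for the formyl member, 2.2 kcal/mol, and that for the cyclopropyl member, 1.7 kcal/mol, are about the same.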